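`COC[C:7](COC)=[C:3]=O.[CH:4]#[CH:6]`

Notes to self on this step. Start with the drawing: C7 carries two methoxymethyl groups and is double-bonded to C3, and C3 is double-bonded to oxygen. The partner is acetylene, with C4 and C6 bearing only hydrogen. The reaction as drawn is `COC[C:7](COC)=[C:3]=O.[CH:4]#[CH:6]>>COC[C:7]1(COC)[C:3](=O)[CH:4]=[CH:6]1`.

The step drawn here, read from left to right, is a [2+2] cycloaddition of a ketene with an alkyne to a cyclobutenone.

Reading the two sides, C7-C6 forms and C3-C4 forms. C7-C3 drops to a single bond, and C4-C6 goes from triple to double as drawn. The product ring has four members.

The forecaster reasoned that C3 should be the electrophilic site and that the alkyne should attack it. The forecaster argued that acetylene should be a poor partner with a stiff pi bond and no polarizing substituent. The initial contact should cost real distortion energy. The forecaster thought the two methoxymethyl groups would act as weak donors at C7. For the product side, the forecaster reasoned that two new carbon-carbon bonds in place of two pi bonds should be strongly favorable. The four-membered ring would take back part of that gain, and conjugation would recover a little. The net step should be clearly downhill.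

Now the numbers, and first the convention for these notes: energies are given in electronic energy at ωB97M-V/def2-TZVP//B3LYP-D3(BJ)/def2-SVP in the gas phase, unless something else is named, and a barrier is counted from the separated molecules. The calculation gives a barrier of 35.2 kcal/mol in electronic energy above the separated molecules at ωB97M-V/def2-TZVP//B3LYP-D3(BJ)/def2-SVP in the gas phase. Concerning the height of this climb, the blind forecast of 31.0 kcal/mol for the barrier in electronic energy above the separated molecules at ωB97M-V/def2-TZVP//B3LYP-D3(BJ)/def2-SVP in the gas phase lies 4.2 kcal/mol under the calculated value.

That is the bare electronic figure, so next I go through the other kinds of energy. Zero-point energy comes in with a barrier of 35.8 kcal/mol in electronic energy with zero-point energy above the separated molecules at ωB97M-V/def2-TZVP//B3LYP-D3(BJ)/def2-SVP in the gas phase.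

The enthalpy of activation is the heat content of the saddle point minus that of the starting molecules, meaning electronic energy plus zero-point, thermal and pressure-volume terms. For this step the saddle point has a barrier of 34.7 kcal/mol in enthalpy above the separated molecules at ωB97M-V/def2-TZVP//B3LYP-D3(BJ)/def2-SVP in the gas phase.

Free energy brings a barrier of 46.3 kcal/mol in free energy (harmonic, 1 atm) above the separated molecules at ωB97M-V/def2-TZVP//B3LYP-D3(BJ)/def2-SVP in the gas phase. Treating the low modes gives a barrier of 46.2 kcal/mol in free energy (low modes after Grimme, 1 atm) above the separated molecules at ωB97M-V/def2-TZVP//B3LYP-D3(BJ)/def2-SVP in the gas phase. The change of standard state gives a barrier of 44.4 kcal/mol in free energy (harmonic, 1 M) above the separated molecules at ωB97M-V/def2-TZVP//B3LYP-D3(BJ)/def2-SVP in the gas phase. With both changes in place, the step has a barrier of 44.3 kcal/mol in free energy (low modes after Grimme, 1 M) above the separated molecules at ωB97M-V/def2-TZVP//B3LYP-D3(BJ)/def2-SVP in the gas phase.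

Now the starting point of the count. The two partners can also begin from the complex they form, and that zero gives a barrier of 37.5 kcal/mol in electronic energy above the complex of the two partners at ωB97M-V/def2-TZVP//B3LYP-D3(BJ)/def2-SVP in the gas phase. From the same complex, the free-energy count gives a barrier of 39.1 kcal/mol in free energy (low modes after Grimme, 1 M) above the complex of the two partners at ωB97M-V/def2-TZVP//B3LYP-D3(BJ)/def2-SVP in the gas phase. Counted from the complex of the two partners the barrier in electronic energy at B3LYP-D3(BJ)/def2-SVP in the gas phase is 4.4 kcal/mol higher than counted from the separated molecules. One caution: in a basis of this size each partner borrows the other's basis functions once the two are close, which lowers the complex and the transition state by a few kcal/mol against the separated molecules (basis-set superposition).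

Last, where the step leads. The path has a reaction energy in electronic energy between the minima at the two ends of the path at ωB97M-V/def2-TZVP//B3LYP-D3(BJ)/def2-SVP in the gas phase that comes to -36.8 kcal/mol. The path also has a reaction energy in electronic energy between the minima at the two ends of the path at B3LYP-D3(BJ)/def2-SVP in the gas phase that comes to -37.4 kcal/mol. The two sides have a reaction energy in electronic energy between the separate, relaxed molecules of the two sides at ωB97M-V/def2-TZVP//B3LYP-D3(BJ)/def2-SVP in the gas phase that comes to -40.9 kcal/mol. The blind forecast of -36.0 kcal/mol for the reaction energy in electronic energy between the separate, relaxed molecules of the two sides at ωB97M-V/def2-TZVP//B3LYP-D3(BJ)/def2-SVP in the gas phase lies 4.9 kcal/mol over the calculated value.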